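Bonds first, in `CC[C:6]#[N+:4][N-:3]/[C:7](C)=[N:9]/C(C)C>>CC[c:6]1[n:4][n:3][c:7](C)[n:9]1C(C)C`: C6-N9 forms, and that new bond closes the ring, while no bond has to break outright. C7-N9 drops to a single bond and N3-C7 rises to a double bond. C6-N4 starts as a triple bond and ends as a ring bond.

The step drawn here, read from left to right, is a ring closure of an N-imidoyl nitrile imine to a 4H-1,2,4-triazole.

As someone who makes rings like this one, I look at what is on the page. The open chain carries an ethyl group on C6, a methyl group on C7 and an isopropyl group on N9. N4 bears the formal plus charge and N3 the formal minus charge, and the product has neither. The ring in the product has five atoms: C6, N4, N3, C7 and N9.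

That much the drawing tells me; the energies have to come from the calculation. The saddle point and the minima on both sides were optimised at B3LYP-D3(BJ)/def2-SVP, and every other level here is a single point on those structures. How high is the barrier to closing C6-N9? How much energy comes out over the whole step? How far do those two numbers differ from one level to the next?

Unless something else is named, barriers are counted from the reactant at its lowest located minimum and given in electronic energy, in the gas phase, at B3LYP-D3(BJ)/def2-SVP. The ring closure has a barrier of 3.9 kcal/mol in electronic energy above the reactant at its lowest located minimum at B3LYP-D3(BJ)/def2-SVP in the gas phase. The whole step comes with a -55.6 kcal/mol reaction energy in electronic energy between the reactant and the product, each at its lowest located minimum at B3LYP-D3(BJ)/def2-SVP in the gas phase.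

Now the other levels, one at a time, on the structures already in hand. Start by swapping the basis set and keeping everything else: that single point gives a barrier of 3.0 kcal/mol in electronic energy above the reactant at its lowest located minimum at B3LYP-D3(BJ)/6-31G(d)//B3LYP-D3(BJ)/def2-SVP in the gas phase. For the whole step it has a -57.4 kcal/mol reaction energy in electronic energy between the reactant and the product, each at its lowest located minimum at B3LYP-D3(BJ)/6-31G(d)//B3LYP-D3(BJ)/def2-SVP in the gas phase. From B3LYP-D3(BJ)/def2-SVP to B3LYP-D3(BJ)/6-31G(d)//B3LYP-D3(BJ)/def2-SVP the barrier, counted from the reactant at its lowest located minimum, moves by 0.9 kcal/mol: the two values count as about the same; both barriers are in electronic energy in the gas phase.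

Next, take the dispersion term away on that basis set. The closure then shows a barrier of 4.6 kcal/mol in electronic energy above the reactant at its lowest located minimum at B3LYP/6-31G(d)//B3LYP-D3(BJ)/def2-SVP in the gas phase. The whole step carries a -54.2 kcal/mol reaction energy in electronic energy between the reactant and the product, each at its lowest located minimum at B3LYP/6-31G(d)//B3LYP-D3(BJ)/def2-SVP in the gas phase. From B3LYP-D3(BJ)/def2-SVP to B3LYP/6-31G(d)//B3LYP-D3(BJ)/def2-SVP the barrier, counted from the reactant at its lowest located minimum, moves by 0.7 kcal/mol: the two values count as about the same; both barriers are in electronic energy in the gas phase.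

Two levels remain, each with a functional of its own on a shared basis set. The first of the pair has a barrier of 3.7 kcal/mol in electronic energy above the reactant at its lowest located minimum at PBE0-D3(BJ)/def2-TZVP//B3LYP-D3(BJ)/def2-SVP in the gas phase. Over the whole step it comes to a -60.0 kcal/mol reaction energy in electronic energy between the reactant and the product, each at its lowest located minimum at PBE0-D3(BJ)/def2-TZVP//B3LYP-D3(BJ)/def2-SVP in the gas phase. From B3LYP-D3(BJ)/def2-SVP to PBE0-D3(BJ)/def2-TZVP//B3LYP-D3(BJ)/def2-SVP the barrier, counted from the reactant at its lowest located minimum, moves by 0.2 kcal/mol: the two values count as about the same; both barriers are in electronic energy in the gas phase.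

The other member of the pair puts the closure at a barrier of 3.6 kcal/mol in electronic energy above the reactant at its lowest located minimum at ωB97X-D/def2-TZVP//B3LYP-D3(BJ)/def2-SVP in the gas phase. For the whole step it has a -61.3 kcal/mol reaction energy in electronic energy between the reactant and the product, each at its lowest located minimum at ωB97X-D/def2-TZVP//B3LYP-D3(BJ)/def2-SVP in the gas phase. From B3LYP-D3(BJ)/def2-SVP to ωB97X-D/def2-TZVP//B3LYP-D3(BJ)/def2-SVP the barrier, counted from the reactant at its lowest located minimum, moves by 0.3 kcal/mol: the two values count as about the same; both barriers are in electronic energy in the gas phase.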